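Look at two starting structures with me: `[H]/N=[C:7]1\[NH:10][NH:6][CH2:1][N:3]1N` and `C/N=[C:11](\O)[C:2]([OH:8])=[C:4](C)C`. Take the ring compound to begin with. What is it made of? You see a ring of five atoms, running through C7, N10, N6, C1 and N3, with N3 joined back to C7. Three ring members are nitrogens and two are carbons. C7 carries an imine nitrogen outside the ring through a double bond. N3 carries an amino group, C1 is a methylene group, and N10 and N6 each hold one hydrogen.

Now the other compound, which is an open chain. What sits on it? C11 is the carbon of an imidic acid group: it bears a hydroxyl group and a double bond to a nitrogen that holds a methyl group. C11 is bonded to C2. C2 bears the hydroxyl oxygen O8 and is doubly bonded to C4, and C4 holds two methyl groups.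

Here is the first reaction in full: `[H]/N=[C:7]1\[NH:10][NH:6][CH2:1][N:3]1N>>[H]/[N:10]=[NH+:6]/[CH2-:1].[NH+]#[C:7][N-:3]N`. Which bonds go? C1-N3 breaks and N10-C7 breaks. These two cuts divide the ring into a three-atom part, made of C1, N6 and N10, and a two-atom part, made of N3 and C7, each with the groups it already carried. Within the three-atom part, N10-N6 rises to a double bond. That fragment is drawn with a positive formal charge on N6 and a negative one on C1. In the other fragment C7 is drawn with a triple bond to the former imine nitrogen, which now bears a positive formal charge. N3 bears a negative one and keeps its amino group. At the transition state the reacting atoms form a ring of five atoms.

Here is the second reaction in full: `C/N=[C:11](\O)[C:2]([OH:8])=[C:4](C)C>>[H]/[O+:8]=[C-:2]/[C:4](C)(C)/[C:11](O)=N/C`. What moves? C11-C2 breaks and C11-C4 forms, so the whole imidic acid group shifts from C2 to the neighbouring carbon C4. C2-C4 drops to a single bond, and C2-O8 rises to a double bond. What is there at the end that was not there at the start? C4 now has four carbon neighbours: its two methyl groups, C11 and C2. C2 is left with C4 and O8 alone and is drawn with a negative formal charge. O8 still holds its hydrogen and is drawn with a positive one. At the transition state three of the four labelled atoms, C11, C2 and C4, form a ring, and the changing bond to O8 lies outside it.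

Where are the two alike, going by the drawings? Each starts from one neutral molecule that contains a carbon-nitrogen double bond, and each ends in structures drawn with separated formal charges. Where do they part? One starting molecule is a ring built from nitrogen and carbon, the other a chain with two hydroxyl groups. One reaction only cuts bonds in the drawing, the other cuts one and makes one. How do they stand in the count of molecules and in the part played by hydrogen? In the calculation, the first reaction's one reactant molecule ends as two molecules, the second reaction's stays one; in neither is a hydrogen among the atoms whose bonds form or break.

Before any energy you need the conventions. The level is ωB97M-V/def2-TZVP on geometries from B3LYP-D3(BJ)/def2-SVP in the gas phase throughout; each barrier is counted from the minimum at the reactant end of the path. Temperature 298.15 K; zero-point and thermal terms from the frequencies at B3LYP-D3(BJ)/def2-SVP. Now come the barriers, each told in five kinds of energy. The first reaction's barrier in kcal/mol: electronic energy 73.0; with zero-point energy 68.7; enthalpy 69.4; free energy (harmonic, 1 atm) 67.9; free energy (low modes after Grimme, 1 M) 68.0. For the second reaction, in kcal/mol: 69.2 in electronic energy, 67.2 with zero-point energy, 67.1 as an enthalpy, 68.2 as a free energy (harmonic, 1 atm), 67.7 as a free energy (low modes after Grimme, 1 M).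

What does zero-point energy do to each barrier? According to the computed frequencies, zero-point energy shifts the first reaction's barrier by -4.3 kcal/mol and the second reaction's by -2.0 kcal/mol; 2.3 kcal/mol lies between the two steps, and the lower one is the first reaction's. And the step from enthalpy to free energy? Here from enthalpy to free energy (harmonic, 1 atm) the second reaction's barrier shifts by +1.1 kcal/mol and the first reaction's by -1.5 kcal/mol; 2.6 kcal/mol lies between the two steps, and the higher one is the second reaction's. Where do the two zero-point steps stand among many other computed reactions? For the reaction that splits its molecule, -4.3 kcal/mol is the first reaction's zero-point step; the 1,588 computed reactions in which one molecule ends as more have a median of -4.2 kcal/mol, with the first tenth at -6.1 kcal/mol and the last at -2.3 kcal/mol: it lies between the two tenths. For the one that keeps its molecule whole, among the 5,363 computed reactions in which one molecule stays one the zero-point step has a median of -2.2 kcal/mol and its first and last tenth at -3.9 kcal/mol and -0.9 kcal/mol: the second reaction's, -2.0 kcal/mol, lies between these two tenths. You will have seen that the two free energies refer to two standard states. A move of the standard state from 1 atm to 1 M changes neither free-energy barrier: one species goes in and one saddle point comes out in each reaction. Which barrier stands above the other, and by what gap? For this pair, the first reaction's barrier is the higher in both: by 3.8 kcal/mol in electronic energy and by 0.3 kcal/mol in free energy (low modes after Grimme, 1 M), a gap narrower by 3.5 kcal/mol. And how common is this ordering of the zero-point steps? To close, the zero-point step is the lower for the reaction whose molecule ends as more, as in 66 of 100 pairs of this kind.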